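On seeing `c1cc(nc(Nc2cc(ccc2)NC([C:3]#[CH:5])=O)n1)Nc1n[nH]c(C2CC2)c1.C1CCCC([N:8]=[N+:6]=[N-:9])C1>>n1[nH]c(cc1Nc1ccnc(Nc2cc(ccc2)NC(=O)[c:3]2[cH:5][n:8](C3CCCCC3)[n:6][n:9]2)n1)C1CC1`, the forecaster thought of the carbonyl group beside the triple bond. Read left to right, the step is a cycloaddition of an azide to a terminal alkyne that gives the 1,4-triazole. In the reactants C3 and C5 make up the triple bond, C3 carries the amide carbonyl, and C5 carries the terminal hydrogen. N8 bears the cyclohexyl ring, N6 is the central azide nitrogen, and N9 is the terminal one. In the product C5 is bonded to N8 and C3 to N9, and a triazole ring is closed.

The forecaster was shown the drawings, the changing bonds, the method and what was asked, and no number. The forecaster reasoned that the carbonyl should make the alkyne electron-poor. It reasoned that the main interaction would run from the highest filled orbital of the azide into the lowest empty orbital of the alkyne. The forecaster expected that empty orbital to be largest at C5, as in a conjugate addition. It expected the filled azide orbital to have substantial weight on N8. It thought the cyclohexyl group would enrich N8 slightly. The forecaster concluded that C5-N8 should be shorter than C3-N9 at the saddle point.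

For the height, the forecaster reasoned that the barrier with a simple unactivated alkyne would be largely the cost of bending both partners. It argued that the amide carbonyl should ease this distortion by lowering the empty orbital. It thought the amide nitrogen would donate somewhat into the carbonyl. That donation should make the activation a little weaker than an ester would give. The forecaster expected dispersion contact between the cyclohexyl group and the large substrate to lower the energy by a small amount in the gas phase.

Now the calculation. A neural network potential named OrbMol v2 produced both geometries and energies. The potential imitates ωB97M-V with def2-TZVPD. A small network taught on related steps at the potential's target DFT level corrected both geometries and energies. The scale is gas-phase electronic energy, from the separated molecules.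

The transition state has C5-N8 of length 2.12 Å in the transition structure. The forecast of 2.08 Å for C5-N8 turned out 0.04 Å too short. The same structure has C3-N9 at 2.20 Å at the transition state. The forecast of 2.30 Å for C3-N9 lay 0.10 Å too long. C3-N9 at the saddle, 2.20 Å, is longer than C5-N8, 2.12 Å.

Bond orders (Wiberg) and charges were computed with GFN2-xTB. Next come a bond order of 0.25 for C5-N8 at the transition state and a bond order of 0.24 for C3-N9. The alkyne and azide bonds show a bond order of 2.56 for C5-C3, a bond order of 1.49 for N8-N6 and a bond order of 2.07 for N6-N9.

The closed ring shows C5-N8 measuring 1.34 Å in the path's last minimum and a C3-N9 distance of 1.36 Å at the product end of the path.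

On the energy side, the step as a whole has a -85.6 kcal/mol reaction energy between the separated, relaxed molecules of both sides. The step faces an activation barrier of 15.4 kcal/mol. The blind guess of 17.0 kcal/mol for the barrier proved 1.6 kcal/mol too high. The barrier comes from a single starting conformer.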